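`C/[CH:7]=[N+:6](/C)[O-:8].C/[CH:3]=[CH:1]/C(F)(F)F`

Two bonds have to be made here, C7-C3 and O8-C1, in `C/[CH:7]=[N+:6](/C)[O-:8].C/[CH:3]=[CH:1]/C(F)(F)F>>C[C@@H:7]1[N:6](C)[O:8][C@@H:1](C(F)(F)F)[C@@H:3]1C`. C7-N6 drops to a single bond. C3-C1 drops to a single bond. On the left, N6 carries the plus charge and O8 the minus charge; on the right, both are neutral. C7 and N6 each bear a methyl group, C3 bears a methyl group, and C1 bears the trifluoromethyl group. The product is a ring of five atoms, running C7, N6, O8, C1, C3. So O8 ends up beside the carbon with the trifluoromethyl group, and C7 beside the carbon with the methyl group.

The step drawn here, read from left to right, is a 1,3-dipolar cycloaddition of a nitrone to an alkene.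

The geometries come from B3LYP-D3(BJ)/def2-SVP: the saddle point and the minima on both sides were optimised there. At that saddle point the reacting atoms form a ring of five atoms, and its shape is exo. Every other level below is a single point on those geometries, with nothing reoptimised. The open questions are plain. How high is the barrier at the level that found the geometry? What does each other level give for this saddle point, and how far does its number lie from that one? And what does the reaction energy come to at each level?

Before any energy: unless the sentence names something else, read every energy as electronic energy at B3LYP-D3(BJ)/def2-SVP in the gas phase and every barrier as measured from the separated molecules. The starting value is a barrier of 10.8 kcal/mol above the separated molecules, in electronic energy at B3LYP-D3(BJ)/def2-SVP in the gas phase. Across the whole step the calculation finds a reaction energy that comes to -28.4 kcal/mol between the separate, relaxed molecules of the two sides, in electronic energy at B3LYP-D3(BJ)/def2-SVP in the gas phase.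

Now the single points. Two of them share a method and differ in basis set. I take those as a pair, beginning with M06-2X/6-31G(d). Here the saddle point comes with a barrier of 11.9 kcal/mol above the separated molecules, in electronic energy at M06-2X/6-31G(d)//B3LYP-D3(BJ)/def2-SVP in the gas phase. From B3LYP-D3(BJ)/def2-SVP to M06-2X/6-31G(d)//B3LYP-D3(BJ)/def2-SVP the barrier, counted from the separated molecules, rises by 1.1 kcal/mol; both barriers are in electronic energy in the gas phase. Over the whole step this single point yields a reaction energy that comes to -38.8 kcal/mol between the separate, relaxed molecules of the two sides, in electronic energy at M06-2X/6-31G(d)//B3LYP-D3(BJ)/def2-SVP in the gas phase.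

Second of the pair: M06-2X/6-311+G(d,p). What is the barrier with this basis set? It appears as a barrier of 15.6 kcal/mol above the separated molecules, in electronic energy at M06-2X/6-311+G(d,p)//B3LYP-D3(BJ)/def2-SVP in the gas phase. From B3LYP-D3(BJ)/def2-SVP to M06-2X/6-311+G(d,p)//B3LYP-D3(BJ)/def2-SVP the barrier, counted from the separated molecules, rises by 4.8 kcal/mol; both barriers are in electronic energy in the gas phase. The two ends of the step are separated by a reaction energy that comes to -32.7 kcal/mol between the separate, relaxed molecules of the two sides, in electronic energy at M06-2X/6-311+G(d,p)//B3LYP-D3(BJ)/def2-SVP in the gas phase.

Last comes a different functional with its own basis set. How high is the saddle point here? This single point assigns it a barrier of 20.2 kcal/mol above the separated molecules, in electronic energy at ωB97X-D/def2-TZVP//B3LYP-D3(BJ)/def2-SVP in the gas phase. For the step as a whole, the entry is a reaction energy that comes to -28.0 kcal/mol between the separate, relaxed molecules of the two sides, in electronic energy at ωB97X-D/def2-TZVP//B3LYP-D3(BJ)/def2-SVP in the gas phase. From B3LYP-D3(BJ)/def2-SVP to ωB97X-D/def2-TZVP//B3LYP-D3(BJ)/def2-SVP the barrier, counted from the separated molecules, rises by 9.4 kcal/mol; both barriers are in electronic energy in the gas phase. Endo and exo go by the alkene's methyl group here, and not by its trifluoromethyl group.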